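Start with the groups in `CC(C)/[CH:7]=[S+:1]/[O-:5].c1cc([CH:3]=[CH2:2])cs1>>CC(C)[C@@H:7]1[S:1][O:5][C@@H:3](c2ccsc2)[CH2:2]1`. C7 carries an isopropyl group and one hydrogen, and it is doubly bonded to S1, which has a formal positive charge and holds O5, with its formal negative charge. On the other molecule, C3 carries a thiophene ring and one hydrogen, and C2, at the far end of the double bond, is a bare methylene end with two hydrogens.

The step drawn here, read from left to right, is a 1,3-dipolar cycloaddition of a sulfine (a thiocarbonyl oxide) to an alkene.

Partner A is `CC(C)/[CH:7]=[S+:1]/[O-:5]`, which bears S1, O5 and C7, and partner B is `[CH2:2]=[CH:3]c1ccsc1`, which bears C2 and C3. Two bonds form, C7-C2 and O5-C3, while C7-S1 and C2-C3 each drop to a single bond. The product, `CC(C)[C@H]1C[C@H](c2ccsc2)OS1`, is a ring of five atoms.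

Which new bond gets going ahead of the other? The forecaster reasoned that C7 was the electrophilic end of the dipole and that C2 was the nucleophilic end of the alkene. It reasoned that the thiophene ring would push electron density toward C2 and would stabilise positive character on C3. From there, C7-C2 should be clearly further along at the transition state than O5-C3, with O5 swinging in only later to close onto C3. The forecaster expected O5-C3 to be the longer of the two forming bonds at that point. The forecaster thought the alkene with its thiophene ring would help the barrier. It thought the isopropyl group on C7 and the lost freedom of motion would add to the free energy cost counted from the complex.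

Now the transition state itself. The path runs in one stage, and the saddle point has a single imaginary frequency of 357i cm-1. The optimised structure has lengths of 2.09 Å for C7-C2 and 2.42 Å for O5-C3 at the transition state.

The forecast of 2.20 Å for C7-C2 was 0.11 Å too long, which counts as a hit.

The forecast of 2.50 Å for O5-C3 was 0.08 Å too long, which counts as a hit.

For scale, the finished ring has C7-C2 at 1.54 Å at the product end of the path and O5-C3 at 1.44 Å.

How far has each bond come? Here charges are IAO charges and bond orders are Wiberg bond orders in the IAO basis, at B3LYP-D3(BJ)/def2-SVP. In the calculation, the bond order of C7-C2 at the transition state, 0.46, is larger than that of O5-C3, 0.22. C7-C2 stands at 46% of its change in bond order at the transition state, and O5-C3 stands at 24% of its change in bond order.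

The blind forecast that C7-C2 would be further along than O5-C3 at the transition state holds: at the transition state, C7-C2 is further along than O5-C3.

Along the path O5-C3 lags behind C7-C2. On average the two forming bonds stand at 35% of their change in bond order at the transition state, and this is an early transition state.

Which partner gives electrons on the way there? Partner B has given up 0.12 e of charge at the transition state, and partner A has taken up 0.12 e of charge at the transition state.

That leaves the energy side of the step, and energies are given in free energy (low modes after Grimme, 1 atm) at ωB97M-V/def2-TZVP//B3LYP-D3(BJ)/def2-SVP in the gas phase, unless something else is named, and a barrier is counted from the complex of the two partners. What does it cost to bend each partner into shape? The electronic distortion energy of partner B at B3LYP-D3(BJ)/def2-SVP in the gas phase, 6.6 kcal/mol, is smaller than that of partner A, 14.1 kcal/mol. The 14.1 kcal/mol of electronic energy to distort partner A, the 6.6 kcal/mol of electronic energy to distort partner B and the electronic interaction energy of -13.9 kcal/mol between them add up to the barrier of 6.8 kcal/mol in electronic energy above the separated molecules at B3LYP-D3(BJ)/def2-SVP in the gas phase.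

How high is the climb in free energy? The calculation arrives at a barrier in free energy (low modes after Grimme, 1 atm) above the complex of the two partners at ωB97M-V/def2-TZVP//B3LYP-D3(BJ)/def2-SVP in the gas phase that comes to 26.6 kcal/mol.

The blind forecast of 22.0 kcal/mol for the barrier in free energy (low modes after Grimme, 1 atm) above the complex of the two partners at ωB97M-V/def2-TZVP//B3LYP-D3(BJ)/def2-SVP in the gas phase was 4.6 kcal/mol too low.

Where does the step end? The path closes with a reaction energy in free energy (low modes after Grimme, 1 atm) between the minima at the two ends of the path at ωB97M-V/def2-TZVP//B3LYP-D3(BJ)/def2-SVP in the gas phase that comes to -21.5 kcal/mol.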